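A: On seeing the structures, the forecaster thought of an acyl migration. The reactant is `[H]/N=C\[C:9](=[CH:7]/O)[O:8][C:3](=O)O` and the product is `[H]/N=C\C(=O)C(O)C(=O)O`.

B: Read the bonds off for me.

A: The carboxyl carbon C3 hangs on the enol oxygen O8. C3-O8 breaks and C7-C3 forms. As drawn, C9-O8 rises to a double bond and C7-C9 drops to a single bond. The reacting atoms C3, O8, C9 and C7 make a ring of four atoms at the saddle point.

B: What did the forecaster make of that ring?

A: The forecaster reasoned that a carbon bridging both termini in so small a ring would be geometrically and electronically awkward. It reasoned that this should push the barrier up in the gas phase.

B: And what pulled the other way, in its view?

A: The forecaster judged C7 to be the nucleophilic end of an enol, probably mistakenly, since in this reactant the hydroxyl on C7 and the imine both favour C9 as that end, and it judged C3 to be an electrophilic carbon. It reasoned that this pairing would allow charge separation and should ease the cost. The forecaster also argued that the exchange of bonds should release energy, so that the transition state should not lie late. It expected both bonds to be caught midway, with the forming bond still long and the breaking bond clearly stretched, and it guessed a central transition state.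

B: Then start with geometry. How long is the new carbon-carbon contact at the saddle point?

A: The optimised structure has C7-C3 measuring 2.04 Å at the transition state, on its way to C7-C3 measuring 1.52 Å at the product end of the path. The blind forecast of 2.10 Å for C7-C3 at the transition state was 0.06 Å too long, which counts as a hit.

B: And the bond to oxygen?

A: It starts with C3-O8 measuring 1.35 Å at the reactant end of the path, and the saddle point shows C3-O8 measuring 1.70 Å at the transition state. On that distance, the forecast of 1.90 Å for C3-O8 was 0.20 Å too long.

B: Lengths are one yardstick. What do the bond orders say?

A: A convention comes with them: the bond orders are of Wiberg's kind, in the IAO basis and the charges are IAO charges, at B3LYP-D3(BJ)/def2-SVP. The calculation finds a bond order of 0.39 for C7-C3 at the transition state and a bond order of 0.53 for C3-O8. The two ring bonds that only change order show a bond order of 1.37 for C9-O8 and a bond order of 1.24 for C7-C9.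

B: How far along does that put the two main bonds?

A: C7-C3 has covered 42% of the way to its product bond order, and C3-O8 has covered 49% of the way to its product bond order. On average the two forming and breaking bonds stand at 45% of their change in bond order. The same analysis yields a synchronicity of 0.92 at the transition state, and the path has a single stage.

B: Where on the path, then, does the saddle point sit?

A: The blind forecast that the transition state would be central holds: this is a central transition state.

B: Now energies. Under which convention?

A: For everything that comes now, the level is ωB97M-V/def2-TZVP//B3LYP-D3(BJ)/def2-SVP in the gas phase and the energies are given in electronic energy, unless something else is named; a barrier is counted from the minimum at the reactant end of the path. Between the two minima the computed result is a reaction energy of -6.1 kcal/mol in electronic energy between the minima at the two ends of the path at ωB97M-V/def2-TZVP//B3LYP-D3(BJ)/def2-SVP in the gas phase.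

B: And how high is the climb over the four-atom ring?

A: On the geometries optimised at B3LYP-D3(BJ)/def2-SVP, the saddle point's and those of the minima on both sides, the barrier in electronic energy above the minimum at the reactant end of the path in the gas phase comes to 58.5 kcal/mol at B3LYP-D3(BJ)/def2-SVP, 63.2 kcal/mol at M06-2X/def2-TZVP and 59.8 kcal/mol at ωB97M-V/def2-TZVP.

B: How does that compare with the blind number?

A: The blind forecast of 40.0 kcal/mol for the barrier in electronic energy above the minimum at the reactant end of the path at ωB97M-V/def2-TZVP//B3LYP-D3(BJ)/def2-SVP in the gas phase was 19.8 kcal/mol too low.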